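In `CC(C)(C)[C:11]1=[CH:9][CH2:6][CH:7]=[CH:3][CH2:8]1>>CC(C)(C)[c:11]1[cH:9][cH:6][cH:7][cH:3][cH:8]1.[H][H]`, a tert-butyl group sits on C11, the ring carbon bonded to the methylene carbon C8, and C11 bears no hydrogen. The step drawn here, read from left to right, is a loss of dihydrogen from a cyclohexa-1,4-diene to an arene. The reactant `CC(C)(C)[C:11]1=[CH:9][CH2:6][CH:7]=[CH:3][CH2:8]1` has a ring of six carbon atoms, which runs C11, C9, C6, C7, C3, C8 and back to C11. Two double bonds are drawn in this ring, C9-C11 and C3-C7, and the two methylene carbons C6 and C8 stand opposite each other between them. C6 has the alkene carbons C9 and C7 as ring neighbours, and each of these bears one hydrogen. C8 has the alkene carbons C11 and C3 as ring neighbours: C3 bears one hydrogen, and C11 bears the tert-butyl group. Each methylene carbon carries two hydrogens, and one of each pair is named here after its carbon: H6 on C6 and H8 on C8. These two hydrogens leave the ring: H6-C6 breaks, C8-H8 breaks, and the new bond H6-H8 forms. No carbon-carbon bond forms or breaks as drawn, and the tert-butyl group stays on C11. Within the ring, C6-C9, C6-C7, C11-C8 and C8-C3 gain double-bond character, while C9-C11 and C3-C7 lose double-bond character. The products are dihydrogen `[H][H]` and tert-butylbenzene `CC(C)(C)[c:11]1[cH:9][cH:6][cH:7][cH:3][cH:8]1`, whose new feature is a benzene ring in which C6 and C8 each bear one hydrogen. Geometries from B3LYP-D3(BJ)/def2-SVP; on them electronic energies in the gas phase, barriers from the reactant at its lowest located minimum. This step's barrier is 49.1 kcal/mol at M06-2X/def2-TZVP and 48.4 kcal/mol at ωB97M-V/def2-TZVP: it moves by -0.7 kcal/mol. Among the 73 steps of its class computed alike the median move is -0.7 kcal/mol; between -0.9 kcal/mol and -0.4 kcal/mol lie eight of ten: this step lies inside that span. What to allow for on a next step of this class computed alike: 0.3 kcal/mol around the barrier at M06-2X/def2-TZVP with the class's median added, as in eight of ten or more of these steps. On this step itself 49.1 kcal/mol with the median added gives 48.4 kcal/mol, 0.0 kcal/mol from the 48.4 kcal/mol at ωB97M-V/def2-TZVP: within that allowance; without the median added the miss is 0.7 kcal/mol; this step is one of the 73 steps counted.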